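Study notes, one saddle point at three levels. The ring of reacting atoms at the saddle point has six members, and the drawn step tells me which ones: `Br[C:7]([CH:1]=[CH2:8])=[CH2:4].COC(=O)[C:6](CO)=[CH2:2]>>COC(=O)[C@@:6]1(CO)[CH2:4][C:7](Br)=[CH:1][CH2:8][CH2:2]1`.

The step drawn here, read from left to right, is a Diels-Alder reaction.

Reading the left side, bromine sits on C7, C7 has a double bond to C4 and a single bond to C1, and C1 has a double bond to C8. In the other molecule, C6 carries the ester group and the hydroxymethyl group and has a double bond to C2. So the ring runs C8, C1, C7, C4, C6, C2 and back to C8.

Going round it, C8-C2 forms and C4-C6 forms: two new bonds. C1-C7 rises to a double bond. C8-C1, C7-C4 and C2-C6 each drop to a single bond. The right side is a six-membered carbon ring with its one double bond between C1 and C7. Bromine is still on C7, and C6 keeps both of its groups, with C4 and C2 as ring neighbours.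

The saddle point has the endo shape, with methoxycarbonyl as the reference group, and it is s-cis. It and the minima on both sides were optimised at B3LYP-D3(BJ)/def2-SVP, and every other level here is a single point on those structures.

What is open: how high is the barrier at each level, and how far apart do the numbers lie? What does each level give for the reaction energy? Here the level is B3LYP-D3(BJ)/def2-SVP in the gas phase, energies are told in electronic energy and a barrier is measured from the separated molecules, save where something else is named.

Shifts go ahead of barriers. One single point keeps the basis set of the geometry: going from B3LYP-D3(BJ)/def2-SVP to PBE0-D3(BJ)/def2-SVP//B3LYP-D3(BJ)/def2-SVP, in electronic energy in the gas phase, lowers the barrier, counted from the separated molecules, by 1.3 kcal/mol. The remaining one has a functional and a basis set of its own: going from B3LYP-D3(BJ)/def2-SVP to ωB97X-D/def2-TZVP//B3LYP-D3(BJ)/def2-SVP, in electronic energy in the gas phase, raises the barrier, counted from the separated molecules, by 9.9 kcal/mol.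

Now the barriers themselves, with the geometry's own level at the head of the list. One set of structures, the saddle point and the minima on both sides as optimised at B3LYP-D3(BJ)/def2-SVP, gives a barrier in electronic energy above the separated molecules in the gas phase of 8.9 kcal/mol at B3LYP-D3(BJ)/def2-SVP, 7.6 kcal/mol at PBE0-D3(BJ)/def2-SVP and 18.8 kcal/mol at ωB97X-D/def2-TZVP.

Now the two ends of the path, product against reactants. The step comes with a reaction energy of -48.8 kcal/mol in electronic energy between the separate, relaxed molecules of the two sides at B3LYP-D3(BJ)/def2-SVP in the gas phase. Next in the list stands a reaction energy of -59.2 kcal/mol in electronic energy between the separate, relaxed molecules of the two sides at PBE0-D3(BJ)/def2-SVP//B3LYP-D3(BJ)/def2-SVP in the gas phase. The list closes with a reaction energy of -48.4 kcal/mol in electronic energy between the separate, relaxed molecules of the two sides at ωB97X-D/def2-TZVP//B3LYP-D3(BJ)/def2-SVP in the gas phase.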